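Here is today's step on the board: `O=[N+]([O-])c1cccc([C:7]#[N+:6][O-:5])c1.C[C:8]#[CH:3]>>C[c:8]1[o:5][n:6][c:7](-c2cccc([N+](=O)[O-])c2)[cH:3]1`.

The forecaster thought that the nitro group on the ring would lower the frontier orbitals of the nitrile oxide. It reasoned that the methyl group on the alkyne would raise the orbitals of the alkyne slightly, and it expected both shifts to help in the same direction.

As drawn, from left to right, this step is a 1,3-dipolar cycloaddition of a nitrile oxide to an alkyne.

Partner A is `O=[N+]([O-])c1cccc([C:7]#[N+:6][O-:5])c1`, which bears O5, N6 and C7, and partner B is `[CH:3]#[C:8]C`, which bears C3 and C8.

What can you read off the drawing? In partner A, C7 carries the aryl ring with its nitro group and is triply bonded to N6. N6 bears a positive formal charge and O5 a negative one. In partner B, a triple bond joins C3 and C8; C3 carries the hydrogen and C8 the methyl group. Two bonds must form, C7-C3 and O5-C8. Walk around the product and you count a ring of five atoms: O5, N6, C7, C3 and C8.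

What should you picture on the way there? The forecaster judged that neither orbital shift would be large. The forecaster inferred one committed figure for the barrier above the complex of the two partners. The forecaster pictured a definite length for each forming bond at the saddle point. It expected C7-C3 to be the tighter of the two, because it thought the carbon end of partner A the more reactive end. It expected the bond from O5 to the methyl-bearing C8 to stay the longer. The forecaster reasoned that closing this ring should be strongly exothermic, and it concluded that the transition state should lie early with both new bonds still long.

Now to the calculation. How many stages does the path have? The path has a single stage.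

Take the forming carbon-carbon bond at the saddle point. The optimised structure has C7-C3 at 2.22 Å at the transition state, and the forecast of 2.20 Å for C7-C3 came out 0.02 Å too short, which counts as a hit.

And the oxygen end? There the computed geometry shows O5-C8 at 2.43 Å. The forecast of 2.50 Å for O5-C8 came out 0.07 Å too long, which counts as a hit.

Where do the two bonds end up? The path closes with C7-C3 at 1.43 Å at the product end of the path and O5-C8 at 1.35 Å.

Lengths are one measure, and you want a second one beside them. Bond orders come next, and by bond order is meant the Wiberg bond order in the IAO basis, by charge the IAO charge, at B3LYP-D3(BJ)/def2-SVP. The two forming bonds show C7-C3 with a bond order of 0.26 at the transition state and O5-C8 with a bond order of 0.16. Among the bonds already present in the partners you find N6-O5 with a bond order of 1.44, C7-N6 with a bond order of 2.07 and C3-C8 with a bond order of 2.61.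

How far has each forming bond come? C7-C3 stands at 21% of its change in bond order, and O5-C8 stands at 14% of its change in bond order. The two forming bonds have made 18% of their change in bond order on average, with a synchronicity of 0.80 at the transition state.

Where on the path, then, does the saddle point stand? The blind forecast that the transition state would be early holds: the saddle point is early.

What of the frontier orbitals of the two partners? The gap from the HOMO of partner B to the LUMO of partner A at B3LYP-D3(BJ)/def2-SVP, 4.4 eV, is smaller than the gap from the HOMO of partner A to the LUMO of partner B at B3LYP-D3(BJ)/def2-SVP, 8.4 eV.

Now the energies, and you need their convention in front of you. What follows is electronic energy at ωB97M-V/def2-TZVP on geometries from B3LYP-D3(BJ)/def2-SVP in the gas phase, with each barrier counted from the complex of the two partners, wherever nothing else is named.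

Begin with the step as a whole, which comes with a reaction energy of -82.8 kcal/mol in electronic energy between the minima at the two ends of the path at ωB97M-V/def2-TZVP//B3LYP-D3(BJ)/def2-SVP in the gas phase.

Then the saddle point itself: what does it cost to distort the two partners, and what do they return to each other? The 16.5 kcal/mol of electronic energy to distort partner A, the 5.4 kcal/mol of electronic energy to distort partner B and the electronic interaction energy of -12.1 kcal/mol between them add up to the barrier of 9.8 kcal/mol in electronic energy above the separated molecules at B3LYP-D3(BJ)/def2-SVP in the gas phase.

One height remains, the one counted from the complex. On the path from the complex of the two partners stands a barrier that comes to 19.0 kcal/mol in electronic energy above the complex of the two partners at ωB97M-V/def2-TZVP//B3LYP-D3(BJ)/def2-SVP in the gas phase. The blind forecast of 11.0 kcal/mol for the barrier in electronic energy above the complex of the two partners at ωB97M-V/def2-TZVP//B3LYP-D3(BJ)/def2-SVP in the gas phase came out 8.0 kcal/mol too low.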